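Three groups can be read off the drawing at the reacting atoms of `O=C[C:9]#[N+:1][S-:7].COC(=O)[C:8]#[C:2]c1ccccc1>>COC(=O)[c:8]1[c:9](C=O)[n:1][s:7][c:2]1-c1ccccc1`: a formyl group on C9, a methyl ester group on C8 and a phenyl ring on C2. The step drawn here, read from left to right, is a 1,3-dipolar cycloaddition of a nitrile sulfide to an alkyne. The left side holds two separate molecules. In `O=C[C:9]#[N+:1][S-:7]` the atoms C9, N1 and S7 make up the nitrile sulfide unit: C9-N1 is drawn as a triple bond, N1 bears a formal positive charge and S7 a formal negative charge, and S7 carries no group of its own. The alkyne `COC(=O)[C:8]#[C:2]c1ccccc1` has its two carbons, C8 and C2, joined by a triple bond, with a substituent on each and hydrogen on neither. The right side holds one molecule, `COC(=O)[c:8]1[c:9](C=O)[n:1][s:7][c:2]1-c1ccccc1`, with a five-membered isothiazole ring whose ring atoms are, in sequence, C9, N1, S7, C2 and C8. Two bonds are new on this side. C9-C8 forms, which places the formyl and ester groups on adjacent ring carbons; S7-C2 forms, which places the phenyl ring on the carbon bound to sulfur. The drawing of the product carries no formal charge on N1 or S7. No atom leaves either molecule, and no connection between two atoms is lost. C9-N1 and C8-C2, each triple on the left, are ring bonds on the right, and neither remains triple. For both reaction energies the reactant side's energy is taken off the product side's: a difference between the separate, relaxed molecules of the two sides; a single level serves throughout, B3LYP-D3(BJ)/def2-SVP in the gas phase, for geometries and harmonic frequencies too; throughout this class two molecules become one; each species counts as an ideal gas at 1 atm, 298.15 K. For this step the calculation gives a reaction energy of -85.7 kcal/mol in electronic energy and of -66.3 kcal/mol in free energy: its correction is +19.4 kcal/mol. By itself the entropy term is +16.8 kcal/mol: of two molecules' translation and rotation only one molecule's is left in the product; beside the entropy term stands +2.6 kcal/mol of zero-point energy and thermal enthalpy. Whatever the class, over 22,021 computed steps in which two molecules become one, the largest with 28 non-hydrogen atoms, around a median of +18.1 kcal/mol, four in five of the corrections lie from +16.1 kcal/mol to +19.7 kcal/mol; so a step of no known class is estimated by its electronic reaction energy plus 18.1 kcal/mol, with 2.0 kcal/mol as the margin. That count is mostly of cycloadditions, though, and a whole class of any kind can lie outside its margin, often at about 15 kcal/mol. For the 396 steps counted in this class alone the correction has a median of +17.4 kcal/mol and spans +15.9 kcal/mol to +19.4 kcal/mol in four cases of five; this step's own correction lies at the upper end of that range. With the class known, add 17.4 kcal/mol to a further step's electronic reaction energy to get the one in free energy, with a margin of 2.0 kcal/mol, that range's farthest reach from its median; a margin here is on the correction alone, not on the reaction energy's own accuracy. Worked on this step, the rule by the count of molecules gives -67.6 kcal/mol; computed: -66.3 kcal/mol; 1.3 kcal/mol apart, inside the count's margin of 2.0 kcal/mol. With the class's median instead, -85.7 kcal/mol plus 17.4 kcal/mol makes -68.3 kcal/mol, 2.0 kcal/mol away from the computed -66.3 kcal/mol, inside the class's margin of 2.0 kcal/mol; of the two the rule by the count of molecules lands nearer. This step's electronic reaction energy is better taken from ωB97M-V/def2-TZVP, which on the same geometries gives -94.1 kcal/mol.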